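Note to self: read the drawing before anything else. The reactant `CCC[C-:1]([CH:8]=[CH2:3])[N+:5]#[C:7]C` has a propyl group and a vinyl group on C1, and a methyl group on C7. The product is `CCC[C:1]1=[CH:8][CH2:3][C:7](C)=[N:5]1`. As drawn, from left to right, this step is a 1,5-electrocyclisation of a C-vinyl nitrile ylide. C1 is the carbanion carbon with the formal minus charge, and N5, with the formal plus charge, links C1 to C7. The vinyl group is made up of C8, which bears one hydrogen, and C3, its methylene end. The product carries no formal charges. It is a five-membered ring of one nitrogen and four carbons. The new bond is C7-C3, between the methylene end and the carbon that bears the methyl group. C8-C3 drops to a single bond, and C1-C8 rises to a double bond. The nitrogen-carbon triple bond of the reactant is a double bond in the product, and no bond is gone from the drawing. Electronic energies in the gas phase are used throughout; the geometries come from B3LYP-D3(BJ)/def2-SVP and stay the same at both levels; a reaction energy is the difference between the reactant and the product, each at its lowest located minimum. At M06-2X/def2-TZVP this step's reaction energy is -48.5 kcal/mol; at ωB97M-V/def2-TZVP it is -52.6 kcal/mol: a shift of -4.1 kcal/mol. For this class (99 counted steps), the shift has its median at -3.9 kcal/mol; -4.2 kcal/mol to -3.2 kcal/mol holds eight of ten; among those counted, this step lies inside that span. For a further step of this class, the reaction energy at ωB97M-V/def2-TZVP is estimated as the one at M06-2X/def2-TZVP less 3.9 kcal/mol, give or take 0.7 kcal/mol, as far as that span reaches from the median; such a margin covers the move from one level to the other and says nothing of the error left at the second. Applied to this step, the rule turns -48.5 kcal/mol into -52.4 kcal/mol (less 3.9 kcal/mol); the calculation at ωB97M-V/def2-TZVP has -52.6 kcal/mol; 0.2 kcal/mol apart, inside the margin.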